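The drawing to start from is `F/[CH:1]=[CH:7]/[CH:4]=[CH2:5].Fc1cc(F)cc([CH:2]=[O:9])c1>>Fc1cc(F)cc([C@H:2]2[CH2:5][CH:4]=[CH:7][C@@H:1](F)[O:9]2)c1`. C1 carries a fluorine and stands at one end of the four-carbon chain C1, C7, C4, C5, while C5 at the other end is a plain methylene with no group on it. C2 is the aldehyde carbon, and the ring on it is a phenyl ring with two fluorines; O9 is the aldehyde oxygen. As drawn, from left to right, this step is a hetero-Diels-Alder reaction of a diene with a heterodienophile. Reading across the arrow, C5-C2 forms and C1-O9 forms, and these two new bonds close a six-membered ring that holds O9. C2-O9 drops to a single bond, C7-C1 and C5-C4 each drop to a single bond, and C4-C7 rises to a double bond. The fluorine ends up on C1, next to the ring oxygen, and the aryl group stays on C2, on the other side of that oxygen.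

The saddle point and the minima on both sides were optimised at B3LYP-D3(BJ)/def2-SVP, and every other level here is a single point on those geometries. At the saddle point the reacting atoms form a ring of six atoms, and the calculation has this arrangement as endo. What does it cost to reach that saddle point, and what does the whole step give back? How far does each of those numbers differ when the level changes and the structures stay as they are? What follows is electronic energy at B3LYP-D3(BJ)/def2-SVP in the gas phase, with each barrier counted from the separated molecules, wherever nothing else is named.

Swap the basis set alone, and from B3LYP-D3(BJ)/def2-SVP to B3LYP-D3(BJ)/6-31G(d)//B3LYP-D3(BJ)/def2-SVP the barrier, counted from the separated molecules, moves by 0.5 kcal/mol: the two values count as about the same; both barriers are in electronic energy in the gas phase. With a second swap of the basis set, from B3LYP-D3(BJ)/def2-SVP to B3LYP-D3(BJ)/def2-TZVP//B3LYP-D3(BJ)/def2-SVP the barrier, counted from the separated molecules, rises by 3.8 kcal/mol; both barriers are in electronic energy in the gas phase. With a new method and a new basis set at once, from B3LYP-D3(BJ)/def2-SVP to PBE0-D3(BJ)/def2-TZVP//B3LYP-D3(BJ)/def2-SVP the barrier, counted from the separated molecules, moves by 0.3 kcal/mol: the two values count as about the same; both barriers are in electronic energy in the gas phase.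

Which number stands beside each level name? One set of structures, the saddle point and the minima on both sides as optimised at B3LYP-D3(BJ)/def2-SVP, gives a barrier in electronic energy above the separated molecules in the gas phase of 15.9 kcal/mol at B3LYP-D3(BJ)/def2-SVP, 15.4 kcal/mol at B3LYP-D3(BJ)/6-31G(d), 19.7 kcal/mol at B3LYP-D3(BJ)/def2-TZVP, 16.9 kcal/mol at M06-2X/6-31G(d) and 16.2 kcal/mol at PBE0-D3(BJ)/def2-TZVP.

Now the other end of the path. What lies between the two separate starting molecules and the ring at the end of the step? The ring product comes with a reaction energy of -28.3 kcal/mol between the separate, relaxed molecules of the two sides, in electronic energy at B3LYP-D3(BJ)/def2-SVP in the gas phase. Beside that stands a reaction energy of -28.5 kcal/mol between the separate, relaxed molecules of the two sides, in electronic energy at B3LYP-D3(BJ)/6-31G(d)//B3LYP-D3(BJ)/def2-SVP in the gas phase. Next comes a reaction energy of -21.2 kcal/mol between the separate, relaxed molecules of the two sides, in electronic energy at B3LYP-D3(BJ)/def2-TZVP//B3LYP-D3(BJ)/def2-SVP in the gas phase. After that the calculation has a reaction energy of -35.7 kcal/mol between the separate, relaxed molecules of the two sides, in electronic energy at M06-2X/6-31G(d)//B3LYP-D3(BJ)/def2-SVP in the gas phase. The remaining value is a reaction energy of -31.0 kcal/mol between the separate, relaxed molecules of the two sides, in electronic energy at PBE0-D3(BJ)/def2-TZVP//B3LYP-D3(BJ)/def2-SVP in the gas phase.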